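I start with what the forecaster could see. It had the two drawn structures, the list of bonds that change, the level and the medium. It had no computed number at all.

I read the same structures. Partner A is `Br[c:5]1[cH:1][cH:9]o[cH:4]1`, which bears C1, C4, C5 and C9, and partner B is `[O:3]=[CH:2]C1CC1`, which bears C2 and O3. The reaction as drawn is `Br[c:5]1[cH:1][cH:9]o[cH:4]1.C1CC1[CH:2]=[O:3]>>Br[C:5]1=[CH:1][C@@H:9]2O[C@H:4]1[C@H:2](C1CC1)[O:3]2`. In the furan ring, C4 and C9 are the two carbons next to the ring oxygen. The bromine stands on C5. The aldehyde carbon C2 bears the cyclopropyl ring. C4-C2 forms. C9-O3 forms. The reacting atoms close a ring of six at the saddle point, and the arrangement is endo. The product is a bicycle in which C9 carries two oxygens.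

Now the forecaster's reasoning, step by step. The forecaster reasoned that the two new bonds are of different kinds and should advance unevenly. It expected the carbon-carbon bond to be the tighter one at the saddle point, and it expected the carbon-oxygen bond to stay noticeably longer. The forecaster thought that the bromine would make C4 a weaker nucleophile. It reasoned that the cyclopropyl group would make C2 a weaker electrophile. Both effects should push the barrier up, in the forecaster's view. The forecaster argued that the furan would have to give up the stabilisation of its ring on the way to the saddle point. It judged that an aldehyde with no acid to help it should be a reluctant partner. The forecaster assumed that bringing two molecules into one would add further to the cost in free energy. The forecaster concluded that the free-energy change should be about even or somewhat unfavourable, so the saddle point was expected near the middle of the path.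

I commit to the geometry before any energy. I take the carbon-carbon contact at the saddle point. The optimised structure has a C4-C2 distance of 1.88 Å at the transition state. On that length, the forecast of 2.05 Å for C4-C2 was 0.17 Å too long. For scale, the path ends with a C4-C2 distance of 1.57 Å at the product end of the path.

Next the carbon-oxygen contact. Here the saddle point shows a C9-O3 distance of 1.98 Å at the transition state. The forecast of 2.45 Å for C9-O3 was 0.47 Å too long. In the finished bicycle I find a C9-O3 distance of 1.44 Å at the product end of the path.

How far have the bonds come? A convention is needed for that: bond orders are Wiberg bond orders in the IAO basis and charges are IAO charges, at B3LYP-D3(BJ)/def2-SVP. By that measure, C4-C2 has made 62% of its change in bond order at the transition state, and C9-O3 has made 42% of its change in bond order. I also note that the two forming bonds have made 52% of their change in bond order on average. As to where the saddle point lies, the blind forecast that the transition state would be central holds: the saddle point is central.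

Does charge move between the partners? In the calculation, partner A has given up 0.25 e of charge at the transition state.

What does it cost to bend each partner into shape? I need energies now, and their convention stands once: barriers are counted from the separated molecules; unless something else is named they are given in free energy (low modes after Grimme, 1 M), in the gas phase, at PBE0-D3(BJ)/def2-TZVP//B3LYP-D3(BJ)/def2-SVP. The furan side carries an electronic distortion energy of partner A of 29.9 kcal/mol at B3LYP-D3(BJ)/def2-SVP in the gas phase. The aldehyde side carries an electronic distortion energy of partner B of 21.0 kcal/mol at B3LYP-D3(BJ)/def2-SVP in the gas phase. Against these stands an electronic interaction energy of -25.6 kcal/mol between the two distorted partners at the transition state at B3LYP-D3(BJ)/def2-SVP in the gas phase.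

Where does the reaction end in energy? The computed balance is a 17.5 kcal/mol reaction energy in free energy (low modes after Grimme, 1 M) between the separate, relaxed molecules of the two sides at PBE0-D3(BJ)/def2-TZVP//B3LYP-D3(BJ)/def2-SVP in the gas phase.

Now the height of the climb. I look at one other functional on the way, which yields a 41.7 kcal/mol barrier in free energy (low modes after Grimme, 1 M) above the separated molecules at B3LYP-D3(BJ)/def2-TZVP//B3LYP-D3(BJ)/def2-SVP in the gas phase. The reference value is a 36.7 kcal/mol barrier in free energy (low modes after Grimme, 1 M) above the separated molecules at PBE0-D3(BJ)/def2-TZVP//B3LYP-D3(BJ)/def2-SVP in the gas phase. Against this number, the blind forecast of 34.0 kcal/mol for the barrier in free energy (low modes after Grimme, 1 M) above the separated molecules at PBE0-D3(BJ)/def2-TZVP//B3LYP-D3(BJ)/def2-SVP in the gas phase was 2.7 kcal/mol too low.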